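Note to self, the groups at the reacting atoms come straight off the drawing: `CCC(=O)c1ccc([C:5]#[N+:1][S-:4])cc1.Cl[C:3]#[CH:7]>>CCC(=O)c1ccc(-[c:5]2[n:1][s:4][c:3](Cl)[cH:7]2)cc1`. As drawn, from left to right, this step is a 1,3-dipolar cycloaddition of a nitrile sulfide to an alkyne.

On the nitrile sulfide, C5 carries a benzene ring, and para to that attachment the ring bears a ketone carbonyl with an ethyl group on it. C5 is triple-bonded to N1, and N1 is joined to S4, the far end of the three-atom chain. N1 has a formal plus charge and S4 a formal minus charge, and S4 has no other substituent. The alkyne is tiny, just two carbons: C3 bears chlorine, C7 bears hydrogen, and C7-C3 is the triple bond between them.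

Now the connections. C5-C7 forms, joining the ring-bearing carbon of the chain to the hydrogen-bearing carbon of the alkyne. S4-C3 forms, joining the sulfur end to the chlorine-bearing carbon. Each new bond links one end of the chain to one end of the alkyne. In the product, S4 has two neighbours, N1 and C3, and C5 has its benzene ring, N1 and C7. The chlorine on C3 stands next to sulfur, and the hydrogen on C7 stands next to C5. The product ring holds five atoms. C5-N1 and C7-C3, triple as drawn in the reactants, are ring bonds in the product, and its drawing carries no formal charges.

The geometries are those optimised in the gas phase, and a solvent model enters by single-point energies on them; every barrier is taken from the separated molecules; one level serves throughout, B3LYP-D3(BJ)/def2-SVP, and the energies are electronic. For this step a barrier of 8.6 kcal/mol in the gas phase stands beside one of 10.5 kcal/mol in a conductor-like polarizable continuum model of acetonitrile, a shift of +1.9 kcal/mol with the change of medium. With 413 steps of this class counted, the median shift of the barrier is +2.5 kcal/mol; eight of ten lie between +1.9 kcal/mol and +3.8 kcal/mol; this step belongs to those counted and lies at the lower edge of that span. Where a further step of this class comes in, its barrier in the gas phase plus 2.5 kcal/mol stands for the one in the conductor-like model of acetonitrile, plus or minus 1.3 kcal/mol, the span's greatest distance from the median; the margin speaks of the shift alone and leaves open whether the continuum model is right; more than half of the median shift is margin here (1.3 kcal/mol of 2.5 kcal/mol): the direction carries to a further step, the size much less so. This step's barrier by the rule is 8.6 kcal/mol plus 2.5 kcal/mol, which is 11.1 kcal/mol; the barrier computed in the conductor-like model of acetonitrile is 10.5 kcal/mol, and that leaves 0.6 kcal/mol, inside the margin; the barrier in the gas phase, left as it is, lies 1.9 kcal/mol from the value computed in the conductor-like model of acetonitrile.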